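`COc1ccc(C[S:4][O:5][CH2:7][C:3]#[CH:6])cc1`

C6-S4 forms and C7-O5 breaks in this reaction: `COc1ccc(C[S:4][O:5][CH2:7][C:3]#[CH:6])cc1>>COc1ccc(C[S@:4]([CH:6]=[C:3]=[CH2:7])=[O:5])cc1`.

As drawn, from left to right, this step is a [2,3]-sigmatropic rearrangement of a propargylic sulfenate to an allenyl sulfoxide.

What is the molecule on the left? S4 carries a benzyl group, whose ring bears a methoxy group para to the methylene, and it is singly bonded to O5. O5 is bonded to the methylene carbon C7, and C7 to C3, the inner carbon of a terminal triple bond. The outer carbon of that triple bond, C6, bears one hydrogen.

What is the molecule on the right? It is a sulfoxide, drawn with one configuration at the stereocentre S4. S4 carries the benzyl group, a doubly bonded O5 and the allenyl group through C6. In that allene C6 bears one hydrogen, the central C3 bears none, and C7 is a methylene end.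

Which bond is new and which is gone? C6-S4 is the new bond and C7-O5 is lost, which leaves S4 as the one partner of O5.

What becomes of the bonds between? C6-C3 drops from a triple to a double bond, C3-C7 rises to a double bond, and O5-S4 rises to a double bond. At the transition state the reacting atoms form a ring of five atoms.

The energies are electronic, in the gas phase; one set of geometries, optimised at B3LYP-D3(BJ)/def2-SVP, serves both levels; by reaction energy is meant the difference between the reactant and the product, each at its lowest located minimum. For this step the calculation gives a reaction energy of 1.8 kcal/mol at B3LYP-D3(BJ)/def2-SVP and of -9.7 kcal/mol at B3LYP-D3(BJ)/def2-TZVP: a shift of -11.5 kcal/mol; the reaction energy's sign turns between the two levels. Within the class, over 89 counted steps, shifts run from -12.8 kcal/mol to -11.3 kcal/mol in eight cases of ten, with a median of -11.8 kcal/mol; this step, one of those counted, lies inside that span. With a further step of this class in hand, the reaction energy at B3LYP-D3(BJ)/def2-TZVP is estimated as the one at B3LYP-D3(BJ)/def2-SVP less 11.8 kcal/mol, allowing 1.0 kcal/mol, as far as that span reaches from the median; that margin is on the change of level alone. On this step: 1.8 kcal/mol less 11.8 kcal/mol gives -10.0 kcal/mol; the calculation at B3LYP-D3(BJ)/def2-TZVP has -9.7 kcal/mol, a gap of 0.3 kcal/mol, inside the margin.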